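Two bonds decide what I am looking at in `CNC(=O)/[CH:5]=[CH:3]/[CH2:9][O:7][C:4](N(C)C)=[CH2:1]>>CNC(=O)[C@@H:5]([CH2:1][C:4](N(C)C)=[O:7])[CH:3]=[CH2:9]`: C1-C5 has to form and O7-C9 has to break. C1 is the methylene end of the double bond C1-C4. C4 carries the dimethylamino group and O7. O7 is joined to C9, and C9 is joined to C3. C3 is double-bonded to C5, which carries the methylamide group. The chain C1, C4, O7, C9, C3, C5 has six atoms, so its two ends can meet. More changes come with that. C4-O7 rises to a double bond. C9-C3 rises to a double bond. C1-C4 drops to a single bond, and so does C3-C5.

The step drawn here, read from left to right, is a Claisen-type [3,3]-sigmatropic rearrangement of an allyl vinyl or allyl aryl ether, sulfide or amine.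

In the calculation the reacting atoms form a ring of six atoms at the saddle point, and that ring is a boat.

Now the energy. How high is the saddle point? How many numbers can I call its barrier? Which way does each change of energy kind, level or solvent move it?

Before I quote anything, I fix the terms: unless the sentence names something else, read every energy as electronic energy at ωB97M-V/def2-TZVP on geometries from B3LYP-D3(BJ)/def2-SVP in the gas phase and every barrier as measured from the reactant at its lowest located minimum. The calculation gives a barrier of 27.6 kcal/mol above the reactant at its lowest located minimum, in electronic energy at ωB97M-V/def2-TZVP//B3LYP-D3(BJ)/def2-SVP in the gas phase.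

Zero-point energy is the next thing I bring in. With it I get a barrier of 26.5 kcal/mol above the reactant at its lowest located minimum, in electronic energy with zero-point energy at ωB97M-V/def2-TZVP//B3LYP-D3(BJ)/def2-SVP in the gas phase.

The enthalpy of activation is the difference in enthalpy between the saddle point and the reactant, and it carries the zero-point energy and the thermal energy of motion at constant pressure. I read a barrier of 26.1 kcal/mol above the reactant at its lowest located minimum, in enthalpy at ωB97M-V/def2-TZVP//B3LYP-D3(BJ)/def2-SVP in the gas phase.

Now free energy, with every mode harmonic. I land on a barrier of 27.9 kcal/mol above the reactant at its lowest located minimum, in free energy (harmonic, 1 M) at ωB97M-V/def2-TZVP//B3LYP-D3(BJ)/def2-SVP in the gas phase. Then I change the treatment of the low modes. That brings me to a barrier of 27.4 kcal/mol above the reactant at its lowest located minimum, in free energy (low modes after Grimme, 1 M) at ωB97M-V/def2-TZVP//B3LYP-D3(BJ)/def2-SVP in the gas phase.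

Now I hold the geometries still and change the method alone. With the saddle point and the minima on both sides kept as optimised at B3LYP-D3(BJ)/def2-SVP, the barrier in electronic energy above the reactant at its lowest located minimum in the gas phase comes to 20.2 kcal/mol at B3LYP-D3(BJ)/def2-SVP, 19.0 kcal/mol at B3LYP-D3(BJ)/6-31G(d), 26.6 kcal/mol at ωB97X-D/6-311+G(d,p) and 27.6 kcal/mol at ωB97M-V/def2-TZVP. I spell out one shift. With B3LYP-D3(BJ)/def2-SVP as the reference, ωB97X-D/6-311+G(d,p)//B3LYP-D3(BJ)/def2-SVP gives a barrier, counted from the reactant at its lowest located minimum, that is 6.4 kcal/mol higher, in electronic energy in the gas phase.

Solvent comes last, and I take two solvents. For the first solvent, going from the gas phase to the SMD (solvation model based on density) continuum model of toluene at B3LYP-D3(BJ)/def2-SVP, in electronic energy, moves the barrier, counted from the reactant at its lowest located minimum, by 0.4 kcal/mol: the two values count as about the same. For the other solvent, going from the gas phase to the SMD (solvation model based on density) continuum model of acetonitrile at B3LYP-D3(BJ)/def2-SVP, in electronic energy, moves the barrier, counted from the reactant at its lowest located minimum, by 0.7 kcal/mol: the two values count as about the same.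

The step has a -32.0 kcal/mol reaction energy between the minima at the two ends of the path, in electronic energy at B3LYP-D3(BJ)/def2-SVP in the gas phase.

The calculation returns a -33.1 kcal/mol reaction energy between the minima at the two ends of the path, in electronic energy at ωB97M-V/def2-TZVP//B3LYP-D3(BJ)/def2-SVP in the gas phase.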